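Which groups sit on the reacting atoms, and which sit only next to them? The reaction as drawn joins two ketenes: `COC=[C:8]=[O:5].C[C:4](F)=[C:2]=O>>CO/C=[C:8]1/[O:5][C:2](=O)[C@@:4]1(C)F`.

In the left molecule, a methoxy group and a hydrogen sit on the end carbon of the ketene chain, and that carbon bears no label. Its neighbour C8 carries no substituent of its own: it is double-bonded to that end carbon and to O5. So the methoxy group stands next to C8, one atom away. In the right molecule the substituents sit directly on a reacting atom. C4 bears a methyl group and a fluorine and is double-bonded to C2, and C2 is in turn double-bonded to an oxygen with no label.

Which bonds of each molecule take part? The product `CO/C=[C:8]1/[O:5][C:2](=O)[C@@:4]1(C)F` holds a four-membered ring of three carbons and one oxygen. Going round it, C8 is bound to O5, O5 to C2, C2 to C4, and C4 to C8. Two new bonds therefore link the molecules: C4-C8 forms and C2-O5 forms. From the right molecule, the carbon-carbon double bond enters the ring: C4-C2 drops to a single bond. From the left molecule, the carbon-oxygen double bond enters the ring: C8-O5 drops to a single bond.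

What stays outside the ring? The unlabelled oxygen remains double-bonded to C2, which is a carbonyl carbon in the product. The unlabelled carbon with its methoxy group and hydrogen remains double-bonded to C8. The methyl group and the fluorine remain on C4, which has four single bonds to four different groups in the product and is drawn as a stereocentre.

What does it cost to reach the saddle point between these two sides?

Energies are electronic, at B3LYP-D3(BJ)/def2-SVP; the barrier is counted from the complex of the two partners; each number in a solvent rests on single points at the gas-phase geometries and is set against the gas phase; 0.5 kcal/mol or less counts as about the same. For this step the calculation finds a barrier of 14.8 kcal/mol in the gas phase.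

The conductor-like model lowers the barrier by 2.2 kcal/mol in acetonitrile and lowers it by 1.2 kcal/mol in toluene. SMD lowers the barrier by 2.1 kcal/mol in acetonitrile and lowers it by 1.1 kcal/mol in toluene. Which of the two continuum models is used, the conductor-like one or SMD, moves the barrier by no more than 0.5 kcal/mol for either solvent.

By charge is meant the IAO charge. The labelled atoms are C2 and C4 of the fluorinated ketene and C8 and O5 of the methoxy ketene; C4-C8 and C2-O5 form, and C4-C2 and C8-O5 drop to a single bond each. At the transition state the labelled atoms bear 0.27 e more charge, signs aside, than at the reactant end of the path. In every 100 steps computed alike whose labelled atoms bear over 0.10 e more charge, signs aside, at the transition state, acetonitrile in the conductor-like model lowers the barrier in 71, raises it in 9 and leaves it about the same in 20: this step belongs to the 71 with the lower barrier; in SMD acetonitrile lowers this step's barrier.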